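`CC(C)/[CH:2]=[S+:9]/[O-:4].COC(=O)[CH:7]=[CH2:6]`

Two bonds have to be made, C2-C7 and O4-C6, in `CC(C)/[CH:2]=[S+:9]/[O-:4].COC(=O)[CH:7]=[CH2:6]>>COC(=O)[C@H:7]1[C@H:2](C(C)C)[S:9][O:4][CH2:6]1`. As drawn, from left to right, this step is a 1,3-dipolar cycloaddition of a sulfine (a thiocarbonyl oxide) to an alkene. This sulfine has two forms, and this step starts from the one with the larger group on carbon across from the oxygen; its barrier and reaction energy count from that form alone.

What are the two molecules? The sulfine is a chain of three atoms, C2, S9 and O4, with a double bond between C2 and S9, a formal positive charge on S9 and a formal negative charge on O4. C2 carries one hydrogen and an isopropyl group. The alkene has its double bond between C7 and C6. C7 carries one hydrogen and the methoxycarbonyl group, and C6 is a methylene end.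

Which atoms meet? C2, the carbon end of the sulfine, meets C7, the alkene carbon with the methoxycarbonyl group. O4, the oxygen end, meets the methylene end C6.

What becomes of the double bonds? C2-S9 drops to a single bond. C7-C6 drops to a single bond.

What does the product look like? It is a neutral ring of five atoms, C2, S9, O4, C6 and C7, with no formal charges. The isopropyl group on C2 and the methoxycarbonyl group on C7 stand on neighbouring ring atoms, and both of these carbons are stereocentres as drawn.

Barriers are told in electronic energy, at B3LYP-D3(BJ)/def2-SVP; as its zero a barrier has the separated molecules; no structure was relaxed in a solvent model: each such model acts on the gas-phase geometries as they are. In the gas phase this step's barrier is 4.4 kcal/mol; in a conductor-like polarizable continuum model of acetonitrile it is 7.3 kcal/mol, and the shift is +2.9 kcal/mol. Across the 492 steps counted in this class, the median of the shifts is +2.5 kcal/mol, and +1.2 kcal/mol to +3.6 kcal/mol is the span of eight in ten; this step, itself counted, lies within that span. As for a further step of this class, add 2.5 kcal/mol to the value in the gas phase, and the result estimates that step's barrier in the conductor-like model of acetonitrile; the margin that goes with the estimate is 1.3 kcal/mol, the span's greatest distance from the median; the margin is on the shift alone, not on how true the continuum model is; more than half of the median shift is margin here (1.3 kcal/mol of 2.5 kcal/mol): the direction carries to a further step, the size much less so. With this step's own numbers the rule reads 4.4 kcal/mol plus 2.5 kcal/mol, or 6.9 kcal/mol, while the conductor-like model of acetonitrile gives 7.3 kcal/mol, a distance of 0.4 kcal/mol, inside the margin; had nothing been added, 2.9 kcal/mol would lie between the two. The path computed for this step runs through the exo saddle point. The def2-SVP basis is too small for the bonds of oxidised sulfur. On the same geometries the more reliable ωB97M-V/def2-TZVP gives this step a gas-phase barrier of 16.5 kcal/mol.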